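`Cl/[CH:2]=[CH:7]/[CH:4]=[CH2:1].N#C[C:3]#[C:5]C#N>>N#C[C:3]1=[C:5](C#N)[C@H:2](Cl)[CH:7]=[CH:4][CH2:1]1`

`C/[CH:2]=[CH:7]/[CH:4]=[CH2:1].N#C[C:3]#[C:5]C#N>>C[C@H:2]1[CH:7]=[CH:4][CH2:1][C:3](C#N)=[C:5]1C#N`

Read from left to right, both reactions drawn here are of one class: each is a Diels-Alder reaction with an alkyne as the dienophile.

What stays the same in the chloro member and the methyl member is the alkyne, dicyanoacetylene, whose triple bond C3-C5 carries one cyano group on each of its carbons, and the four-carbon diene chain, which runs C1, C4, C7, C2 with double bonds C1-C4 and C7-C2. C1 is a methylene end in both. The bond changes are common to both as well. Two bonds form, C1-C3 and C2-C5, and these close a six-membered ring of C1, C3, C5, C2, C7 and C4. No bond breaks as drawn. C1-C4 drops to a single bond, C7-C2 drops to a single bond, and C4-C7 rises to a double bond. C3-C5 is a triple bond in the alkyne and a double bond in the product. The one group that is changed stands on C2, the other diene end: a chlorine atom in the chloro member, a methyl group in the methyl member. It sits directly on a reacting atom, one that gains the new bond C2-C5. Each product is a cyclohexadiene with ring double bonds C3-C5 and C4-C7, a methylene at C1, and at C2 a saturated stereocentre bearing hydrogen and the changed group; the two cyano groups stay on C3 and C5.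

A barrier means, for both members, the height above the separated molecules; gaps of 1.0 kcal/mol or less are left uncalled; no structure is optimised anew in the solvent model: the geometries are the gas-phase ones; the numbers compared are electronic energies at B3LYP-D3(BJ)/def2-SVP. In the gas phase the barrier is 11.5 kcal/mol for the chloro member and 8.7 kcal/mol for the methyl member; the methyl member's is the lower by 2.8 kcal/mol. For the chloro member the barrier in a conductor-like polarizable continuum model of acetonitrile is 8.5 kcal/mol, for the methyl member it is 6.2 kcal/mol: the methyl member has the lower barrier, by 2.3 kcal/mol. From the gas phase to the conductor-like model of acetonitrile the chloro member's barrier moves by -3.0 kcal/mol and the methyl member's by -2.5 kcal/mol; taken as the methyl member's barrier less the chloro member's, the gap is -2.8 kcal/mol in the gas phase and -2.3 kcal/mol in the conductor-like model of acetonitrile, a move of 0.5 kcal/mol. Across 89 counted pairs of 121 reactions in this class, a gap moves by 0.4 kcal/mol in the median where a barrier moves by 0.9 kcal/mol (sizes alone), and by 0.9 kcal/mol or less in eight pairs of ten; 55 of the pairs have a gap that is called in the gas phase: in the conductor-like model of acetonitrile the order is kept in 51 of these, turned round in none and too close to call in 4; this pair is among those counted. Should a further pair of this class come up, the gap in the conductor-like model of acetonitrile is usually found within 0.9 kcal/mol of the gap in the gas phase; a barrier by itself moves by 0.9 kcal/mol in the median, at least twice as far as a gap (0.4 kcal/mol); these numbers are on the change of medium alone, not on how true the continuum model is. The gap of this pair moves by 0.5 kcal/mol, which lies within the 0.9 kcal/mol that covers eight cases of ten; and the order stands: the lower barrier is the methyl member's in the gas phase and in the conductor-like model of acetonitrile.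

How often such an estimate holds was counted on some computed cases of the class; for further cases it may hold less often.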